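What has to change in the bonds of `C/[N:6]=[N+:8](\C)[N-:9]C(=O)C(F)(F)F.C/[CH:3]=[CH:5]/CC#N>>C[N:6]1[N:8](C)[N:9](C(=O)C(F)(F)F)[C@H:5](CC#N)[C@H:3]1C`, and how far does the barrier of this step depend on the calculation behind it?

Two bonds have to be made, N6-C3 and N9-C5, while N6-N8 and C3-C5 each drop to a single bond. As drawn, from left to right, this step is a 1,3-dipolar cycloaddition of an azimine to an alkene.

Take the azimine as drawn. It is an open chain of three nitrogens, N6, N8 and N9. N6 carries a methyl group and is double-bonded to N8. N8 carries another methyl group and the formal positive charge, and a single bond joins it to N9. N9 carries the formal negative charge and a trifluoroacetyl group, attached through its carbonyl carbon. The two ends of the chain are N6 and N9, and N8 is the middle atom, which takes on no new bond.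

Now the alkene. Its double bond lies between C3 and C5, and its two substituents are drawn trans. C3 carries a methyl group and one hydrogen. C5 carries one hydrogen and a cyanomethyl group, in which a methylene links the cyano group to the alkene carbon. N6 bonds to C3, the methyl end of the alkene, and N9 bonds to C5, the cyanomethyl end.

At the saddle point the five reacting atoms form a ring, and the transition state has the exo shape. New in the product is a saturated five-membered ring of N6, N8, N9, C5 and C3, with both formal charges gone and with C3 and C5 as stereocentres.

Electronic energies in the gas phase, barriers from the complex of the two partners; both levels on geometries from B3LYP-D3(BJ)/def2-SVP. Counted from the separated molecules this step's barrier at B3LYP-D3(BJ)/def2-SVP is 0.9 kcal/mol: the two first bind to a complex 14.9 kcal/mol below them, and it is from that complex that the climb to the saddle point starts; so the barriers here count from it. One caution: in a basis of this size each partner borrows the other's basis functions once the two are close, which lowers the complex and the transition state by a few kcal/mol against the separated molecules (basis-set superposition). +3.0 kcal/mol: by so much this step's barrier moves from B3LYP-D3(BJ)/def2-SVP, 15.8 kcal/mol, to B3LYP-D3(BJ)/def2-TZVP, 18.8 kcal/mol. The class's own record, 186 steps computed alike: a median move of +2.9 kcal/mol, eight of ten from +2.0 kcal/mol to +3.9 kcal/mol: this step lies inside that span. In eight of ten or more of these steps the class's median, added to the barrier at B3LYP-D3(BJ)/def2-SVP, gave the barrier at B3LYP-D3(BJ)/def2-TZVP to within 1.0 kcal/mol: on a next step of the class computed alike allow for that much. For this step the sum is 18.7 kcal/mol and the barrier at B3LYP-D3(BJ)/def2-TZVP 18.8 kcal/mol: 0.1 kcal/mol apart, within the allowance; with nothing added the two barriers lie 3.0 kcal/mol apart; this step is itself among the 186 steps counted.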